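In `O=[C:5](O)[NH2:7].CO[C:1](C)=[CH2:4]>>CO[C:1](C)([C:5](=O)O)[CH2:4][NH2:7]` the bonds to be made are C1-C5 and C4-N7, and the bond to be broken is C5-N7.

The steps of one class all share one pattern of changing bonds between the same elements; in this step a carbon-carbon bond forms, a carbon-nitrogen bond forms, a carbon-nitrogen bond breaks and a carbon-carbon double bond becomes a single bond; the members are steps that start from two molecules, taken from a public data set and computed anew. The class takes in which changing bonds share an atom and leaves out all else in a structure; in size the members go up to 10 non-hydrogen atoms.

What are the two molecules? One, `[NH2:7][C:5](=O)O`, is carbamic acid. Its C5 is a carbonyl carbon that carries a doubly bonded oxygen, a hydroxyl group and N7, the nitrogen of an amino group. The other, `C=C(C)OC`, is an alkene with a methoxy group on one of its double-bonded carbons.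

What sits at the two ends of that double bond? C1 carries the methoxy group and a methyl group. C4 is a methylene end with two hydrogens.

Where do the parts of the carbamic acid go? C5, with both its oxygens, parts from N7 and attaches to C1. N7, with its two hydrogens, attaches to C4, and C1-C4 drops to a single bond. At the saddle point the reacting atoms C1, C4, N7 and C5 form a ring of four atoms.

What is new in the product, `CO[C:1](C)([CH2:4][NH2:7])[C:5](=O)O`? C1 now bears a carboxylic acid group, and C4 now bears an amino group.

Gas phase, electronic energies, barriers from the separated molecules; the geometries come from B3LYP-D3(BJ)/def2-SVP.

The barrier of this step: 73.1 kcal/mol at B3LYP/def2-SVP; 66.6 kcal/mol at B3LYP-D3(BJ)/def2-SVP; the move, -6.5 kcal/mol. Over 217 steps of the class, computed alike, that change has a median of -7.1 kcal/mol; its middle eight tenths run from -9.3 kcal/mol to -5.9 kcal/mol: this step lies inside that span. For a next step computed alike expect the barrier at B3LYP-D3(BJ)/def2-SVP within 2.2 kcal/mol of its barrier at B3LYP/def2-SVP plus the class's median: it held in eight of ten or more of these steps. Left as it stands, this step's 73.1 kcal/mol at B3LYP/def2-SVP lies 6.5 kcal/mol from its barrier at B3LYP-D3(BJ)/def2-SVP; adding the median gives 66.0 kcal/mol and leaves 0.6 kcal/mol: within the allowance. This step is one of the 217 steps counted.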